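Which bonds have to be made and broken in `COc1ccc([CH2:6][C:4][Cl:3])cc1>>COc1ccc(/[CH:6]=[CH:4]\[Cl:3])cc1`?

The step drawn here, read from left to right, is a 1,2-shift of hydrogen in a singlet carbene.

H6-C4 is the new bond, and H6-C6 is the bond that is lost. One bond forms and one breaks, and both belong to the same hydrogen. On the left H6 is attached to C6; on the right it is attached to the adjacent carbon, C4.

What is the molecule on the left? It is a neutral chlorocarbene. C4 is the carbene carbon, drawn with two bonds and no hydrogen, and it bears Cl3. C6 is a methylene carbon holding H6 and another hydrogen, and it links C4 to a benzene ring. That ring has a methoxy group para to C6.

What is the molecule on the right? It is a styrene with chlorine at the outer end of its alkene. C6-C4 rises to a double bond. C6 now has one hydrogen, and C4 has the former H6 beside Cl3.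

Which geometry does the drawing give that double bond? Cl3 on C4 and the ring on C6 are drawn cis to each other.

How many molecules stand on each side? Each side is a single molecule, and the two are isomers.

The level is B3LYP-D3(BJ)/def2-SVP in the gas phase, for geometries and harmonic frequencies too; for both reaction energies the reactant side's energy is taken off the product side's: a difference between the reactant and the product, each at its lowest located minimum; throughout this class one molecule becomes another; free energies are for ideal gases at 298.15 K, each species at 1 atm.

A correction of +3.1 kcal/mol leads from this step's reaction energy of -64.9 kcal/mol in electronic energy to -61.8 kcal/mol in free energy.

+1.4 kcal/mol is the entropy term by itself: with the count of molecules unchanged, translation carries over and rotation nearly so; the rest of the correction, +1.7 kcal/mol, is zero-point energy and thermal enthalpy.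

Whatever the class, over 14,077 computed steps in which one molecule becomes another, the largest with 26 non-hydrogen atoms, the middle one of the corrections is 0.0 kcal/mol; four in five stay between -1.7 kcal/mol and +2.8 kcal/mol; without a class to go by, the estimate is the electronic reaction energy itself, give or take 2.8 kcal/mol.

The 117 steps counted for this class have their median correction at +1.7 kcal/mol, and four in five of the corrections lie between +0.3 kcal/mol and +2.8 kcal/mol; this step's own correction lies over that range.

The reaction energy in free energy of a further step of this class is estimated by its electronic reaction energy plus 1.7 kcal/mol, the margin being 1.4 kcal/mol, as far as that range reaches from the median; both margins are on the correction between the two kinds of energy, neither on the level's own error.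

This step by the coarser rule: -64.9 kcal/mol unchanged, against -61.8 kcal/mol from the calculation, a gap of 3.1 kcal/mol, outside that rule's margin of 2.8 kcal/mol.

With the class known, -64.9 kcal/mol plus 1.7 kcal/mol comes to -63.2 kcal/mol, which leaves 1.4 kcal/mol to the computed -61.8 kcal/mol, inside the class's margin of 1.4 kcal/mol; on this step the class's rule is the closer of the two; since the class's margin is the longer side of the class's range, a step beyond the end nearer the median can still lie inside that margin.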